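`C=[CH:6][N:8](O)[CH2:1][NH:5]C`

Two nitrogen atoms flank the methylene carbon C1 in the reactant: N8 bears a hydroxyl group and a vinyl group, bonded through its inner carbon C6, and N5 bears a hydrogen and a methyl group. The reaction as drawn is `C=[CH:6][N:8](O)[CH2:1][NH:5]C>>O[N:8]=[CH2:1].C=[CH:6][NH:5]C`. In this step a carbon-nitrogen bond forms, two carbon-nitrogen bonds break and a carbon-nitrogen single bond becomes a double bond; the steps of its class, steps that start from one molecule, taken from a public data set and computed anew, all share this pattern of bonds between the same elements. In the steps of one class the same bonds change and the same ones share an atom; the members have at most 10 non-hydrogen atoms. The reactant `C=[CH:6][N:8](O)[CH2:1][NH:5]C` is an open-chain hydroxylamine and a secondary amine in one molecule, with C1 as the single carbon between the two nitrogens. C6 carries one hydrogen and a terminal methylene group, and it is the atom that changes partner: N8-C6 breaks and N5-C6 forms. C1-N5 breaks in the same step, and C1-N8 rises to a double bond. At the saddle point the reacting atoms C1, N5, C6 and N8 form a ring of four atoms. One molecule gives two: the oxime of formaldehyde `[CH2:1]=[N:8]O`, in which N8 now bears the hydroxyl group and a double bond to the methylene carbon C1, and the secondary enamine `C=[CH:6][NH:5]C`, in which N5 now bears the vinyl group beside its hydrogen and methyl group. The geometries come from B3LYP-D3(BJ)/def2-SVP; the barriers, electronic energies in the gas phase, count from the minimum at the reactant end of the path. This step's barrier reads 63.2 kcal/mol at M06-2X/def2-TZVP and 62.1 kcal/mol at ωB97M-V/def2-TZVP, a move by -1.1 kcal/mol. Of its class 162 steps are computed alike: for them that move has a median of -1.2 kcal/mol, and eight of ten lie between -1.9 kcal/mol and -0.5 kcal/mol: this step lies inside that span. For a next step of this class computed alike, add the class's median to its barrier at M06-2X/def2-TZVP and allow 0.7 kcal/mol either way for the barrier at ωB97M-V/def2-TZVP: of the steps counted, eight of ten or more bear that out. This step's own barriers, 63.2 kcal/mol at M06-2X/def2-TZVP and 62.1 kcal/mol at ωB97M-V/def2-TZVP, differ by 1.1 kcal/mol; adding the median gives 62.0 kcal/mol and leaves 0.1 kcal/mol: within the allowance. The 162 steps counted include this step.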